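The forecaster thought first of a double hydrogen hand-over: two neighbouring hydrogens of one molecule would go to a carbon-carbon double bond of the other. The two reactants are `N=[C:8]=[CH2:7]` and `[H]/N=C(/C)[CH2:4][CH3:6]`, and the products are `[H]/N=[CH:8]/[CH3:7]` and `[H]/N=C(/C)[CH:4]=[CH2:6]`. Read off the drawings, C4-H4 breaks and C6-H6 breaks in the butane-derived imine. On the other molecule C8-H4 forms and C7-H6 forms. C4-C6 rises to a double bond, and C7-C8 drops to a single bond. The six reacting atoms make up one ring at the transition state.

For the barrier, the forecaster reasoned that hydrogen transfers of this kind between closed-shell carbon centres should be costly by nature. It expected three things to bring the cost down: a release of energy in the step, a weakened bond at the position next to the imine group, and an electrophilic central carbon in the cumulene. The forecaster thought as well that the functional would tend to give somewhat low barriers when both reactants are counted apart.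

For the two new bonds, the forecaster argued that C8 should be the electrophilic carbon and that C7 should be the nucleophilic end, fed by the nitrogen lone pair. It reasoned that H4 would leave an activated position, while H6 would leave a plain methyl group. The forecaster concluded that the distance from H4 to C8 should be the shorter of the two and that H6 should sit further from C7.

For the look of the transition state, the forecaster pictured each hydrogen roughly in the middle between its two carbons. It judged that the cost of the step and the stretch in both breaking bonds should make the transition state central.

The saddle point and the energies are the RGD1 data set's: electronic energies at B3LYP-D3/TZVP in the gas phase, each side as the set optimised it, each molecule on its own. The set assigned the saddle point to this reaction with a trained classifier and reports no path followed from it at a DFT level. Bond orders (Wiberg, IAO basis) and IAO charges are ours, at B3LYP-D3(BJ)/def2-SVP on the set's geometries.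

The geometry comes up for inspection at the ring of reacting atoms, and the new bond at the central carbon of the cumulene is a good place to look. The optimised saddle point has C8-H4 at 1.34 Å at the transition state. On that distance, the forecast of 1.35 Å for C8-H4 was 0.01 Å too long, which counts as a hit. The other new bond sits at the methylene end, where the structure shows C7-H6 at 1.47 Å. The forecast of 1.50 Å for C7-H6 was 0.03 Å too long, which counts as a hit. The two bonds that break belong to the other molecule, and the saddle point has C6-H6 at 1.31 Å and C4-H4 at 1.40 Å.

Lengths are one measure, bond orders another. For the pair of new bonds, the bond order of C7-H6 at the transition state, 0.41, is smaller than that of C8-H4, 0.48. For the pair of breaking bonds, the bond order of C4-H4 at the transition state, 0.44, is smaller than that of C6-H6, 0.54. The two carbon-carbon bonds of the ring appear as C4-C6 with a bond order of 1.27 at the transition state and C7-C8 with a bond order of 1.31. Each bond order can also be set against its values in the reactants and the products. For the hydrogen H4, C4-H4 has made 53% of its change in bond order at the transition state, and C8-H4 has made 53% of its change in bond order. For the hydrogen H6, C6-H6 has made 44% of its change in bond order, and C7-H6 has made 43% of its change in bond order. Over the whole ring, on average the four forming and breaking bonds stand at 48% of their change in bond order. As to where the transition state stands between the two sides, the blind forecast that the transition state would be central holds: the saddle point is central.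

That leaves the energies. Between reactants and products the data set has a reaction energy of -4.5 kcal/mol. For the back reaction there is a reverse barrier above the separate products that comes to 55.8 kcal/mol. In the forward direction the calculation finds a barrier of 51.3 kcal/mol above the separate reactants. Against this number, the blind forecast of 42.0 kcal/mol for the barrier was 9.3 kcal/mol too low.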